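The cyclopropyl member: `CO[C:4](C)=[C:9]=O.C1CC1[CH:1]=[O:5]>>CO[C@:4]1(C)[C:9](=O)[O:5][C@@H:1]1C1CC1`. The methyl member: `CO[C:4](C)=[C:9]=O.C[CH:1]=[O:5]>>CO[C@:4]1(C)[C:9](=O)[O:5][C@@H:1]1C`. One class holds both reactions shown: taken from left to right as drawn, either one is a [2+2] cycloaddition of a ketene with a carbonyl compound to a beta-lactone.

Both reactions have the same ketene on the left-hand side: C4 carries a methoxy group and a methyl group and is double-bonded to C9, the central carbon, which also holds the ketene oxygen. The second molecule on that side is an aldehyde, with C1 as its carbonyl carbon and O5 as its carbonyl oxygen. In the cyclopropyl member this is cyclopropanecarbaldehyde; in the methyl member it is acetaldehyde. The right-hand side of each reaction is a single molecule with a four-membered lactone ring. Its ring runs C4, C9, O5, C1 and back to C4. Two bonds are new on that side, the same two in both reactions: C4-C1 forms between the ketene and the aldehyde carbon, and C9-O5 forms between the central ketene carbon and the aldehyde oxygen. In the same change, C4-C9 drops to a single bond and C1-O5 drops to a single bond. The one group that differs stands on C1: a cyclopropyl group in the cyclopropyl member, a methyl group in the methyl member. It is bonded directly to an atom whose bonds change, on both sides: to the carbonyl carbon on the left, to the ring carbon on the right.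

For both members the reaction energy is taken between the separate, relaxed molecules of the two sides, right-hand side less left-hand side; a difference of 1.0 kcal/mol or less is too close to call; above that, the lower reaction energy is the more negative or less positive one; the reaction energies compared are electronic ones, from the single level B3LYP-D3(BJ)/def2-SVP; in the solvent model no structure is relaxed again: reactants and products stand as optimised in the gas phase. Taken in the gas phase, the reaction energy is -39.4 kcal/mol in the cyclopropyl member's case and -42.5 kcal/mol in the methyl member's; the methyl member's reaction energy is the lower of the two, by 3.1 kcal/mol. For the reaction energy in a conductor-like polarizable continuum model of acetonitrile the calculation returns -39.3 kcal/mol for the cyclopropyl member and -41.5 kcal/mol for the methyl member: the methyl member is lower in reaction energy by 2.2 kcal/mol. The methyl member's reaction energy less the cyclopropyl member's equals the energy of an exchange on paper, in which the methyl member's reaction runs forwards and the cyclopropyl member's backwards. Putting the conductor-like model of acetonitrile in place of the gas phase shifts the cyclopropyl member's reaction energy by +0.1 kcal/mol and the methyl member's by +1.0 kcal/mol; the difference reads -3.1 kcal/mol in the gas phase and -2.2 kcal/mol in the conductor-like model of acetonitrile and so changes by 0.9 kcal/mol. Within the class (461 counted pairs from 357 reactions), a reaction energy shifts by 0.5 kcal/mol in the median, a difference by 0.3 kcal/mol (sizes only); eight in ten differences change by 0.8 kcal/mol at most; 393 pairs can be ranked in the gas phase, and in the conductor-like model of acetonitrile the ranking is unchanged in 383, reversed in none and lost, as too close, in 10; this pair was itself counted. On a further pair from this class, the difference in the gas phase is kept as the estimate in the conductor-like model of acetonitrile, with 0.8 kcal/mol either way covering eight cases out of ten; in 383 of the 393 ranked pairs the lower member stays the same; for a single reaction energy the median shift is 0.5 kcal/mol, above the difference's 0.3 kcal/mol yet under two times that; the counts compare one setting with the other and give no verdict on the continuum model. This pair's own difference changes by 0.9 kcal/mol between the two settings, outside the rule's 0.8 kcal/mol; and the methyl member keeps the lower reaction energy from the gas phase to the conductor-like model of acetonitrile.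

How often such an estimate holds was counted on some computed cases of the class; for further cases it may hold less often.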